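I read the drawing before anything else: `C[Si](C)(C)C[C:5]1=[CH:3][CH2:6]O[CH2:7]1>>C[Si](C)(C)C[c:5]1[cH:3][cH:6]o[cH:7]1.[H][H]`. I take the reactant ring atom by atom. C5 carries the trimethylsilylmethyl group. C5 is double-bonded to C3, and C3 has one hydrogen. C6 stands next to C3 and carries H6 with a second hydrogen beside it. C7 stands next to C5 and carries H7, also with a second hydrogen beside it. The ring oxygen joins C6 and C7. So the two hydrogens that leave sit on the two carbons that flank the oxygen. The silicon group stands on C5, right next to C7, and none of its bonds is on the list of changes.

Now I count what has to happen. H6-H7 forms. H6-C6 breaks. C7-H7 breaks. That makes one new bond and two lost ones. The remaining changes sit in the ring. C6-C3 gains double-bond character, C5-C7 gains double-bond character, and C3-C5 drops to a single bond. The two hydrogens leave as one molecule of dihydrogen, and the ring stays a ring of five atoms.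

The step drawn here, read from left to right, is a loss of dihydrogen from a five-membered ring (a 1,4-elimination across the ring).

Before any number, I take up the forecast made from the drawing alone. The forecaster reasoned that two carbon-hydrogen bonds must be largely broken before the new bond pays anything back. It expected the barrier to be set by that cost. The forecaster guessed a figure for that barrier. The forecaster thought the group on C5 would push electron density into C3-C5 and loosen H7 on C7. It expected C7-H7 to change before H6-H7. The forecaster pictured one continuous motion with no plateau, so the path should run in one stage. It expected a central transition state, with the two breaking bonds and the new bond each around the middle of their change.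

I commit to a plan. I walk the path from the reactant end, stop on the climb, find the top, then stop again on the far side. At each stop I ask the same questions. How high am I? How far apart are the two hydrogens? What is left of the two bonds that tie them to the ring?

Two conventions come in here. Energies are given in electronic energy at B3LYP-D3(BJ)/def2-SVP in the gas phase, unless something else is named, and a barrier is counted from the minimum at the reactant end of the path. Also, the bond orders are of Wiberg's kind, in the IAO basis and the charges are IAO charges.

My stop on the climb comes now. I start with the gap between H6 and H7, then I read the two bonds that hold these hydrogens to C6 and C7. 28% into the stretch of the path in which the bonds change, the electronic energy at B3LYP-D3(BJ)/def2-SVP in the gas phase stands at 47.4 kcal/mol above the minimum at the reactant end of the path; H6-H7 is 1.22 Å long (bond order 0.26), H6-C6 is 1.41 Å long (0.62), C7-H7 is 1.41 Å long (0.62).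

Next I look for the top of the climb. Where on the path does it stand? The transition state lies at 37% of the stretch of the path in which the bonds change.

How high is it? The calculation gives a 50.3 kcal/mol barrier in electronic energy above the minimum at the reactant end of the path at B3LYP-D3(BJ)/def2-SVP in the gas phase. Right beside it stands a 53.4 kcal/mol barrier in electronic energy above the minimum at the reactant end of the path at ωB97M-V/def2-TZVP//B3LYP-D3(BJ)/def2-SVP in the gas phase.

The blind forecast of 46.0 kcal/mol for the barrier in electronic energy above the minimum at the reactant end of the path at B3LYP-D3(BJ)/def2-SVP in the gas phase was 4.3 kcal/mol too low.

Now the place of the saddle point on the path. The blind forecast that the transition state would be central holds: judged by how far the bond changes have come, the transition state is central.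

The number of stages is my next item. The forecast that the path would run in one stage holds: the path has a single stage.

Do the two carbon-hydrogen bonds move as a pair? Along the path C7-H7 and H6-C6 change together. At the saddle point itself, C7-H7 and H6-C6 are about equally far along at the transition state.

That leaves the one question that joins a breaking bond to the new one. What about the sequence of C7-H7 and H6-H7? The blind forecast that C7-H7 would change before H6-H7 along the path has the numbers leaning its way: the bond orders on the climb put C7-H7 ahead, though the lead is not wide enough on every measure for a firm call.

I cross the top and read the same three bonds once more, again starting with the gap between the two hydrogens. 77% into the stretch of the path in which the bonds change, the electronic energy at B3LYP-D3(BJ)/def2-SVP in the gas phase stands at 32.1 kcal/mol above the minimum at the reactant end of the path; H6-H7 is 0.78 Å long (bond order 0.87), H6-C6 is 1.94 Å long (0.09), C7-H7 is 1.93 Å long (0.09).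

At 77% of that stretch the path is not yet at its end: the energy there lies 19.8 kcal/mol above the minimum at the product end of the path. Then there is a reaction energy in electronic energy between the minima at the two ends of the path at B3LYP-D3(BJ)/def2-SVP in the gas phase that comes to 12.3 kcal/mol.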